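`C=C/[CH:7]=[CH:6]\[CH:1]=[CH:4]/[CH2:9]C1CCC1>>C=C[CH2:7]/[CH:6]=[CH:1]\[CH:4]=[CH:9]\C1CCC1`

`C=C/[CH:7]=[CH:6]\[CH:1]=[CH:4]/[CH2:9]c1cccc([N+](=O)[O-])c1>>C=C[CH2:7]/[CH:6]=[CH:1]\[CH:4]=[CH:9]\c1cccc([N+](=O)[O-])c1`

The two reactions drawn here belong to one class: read from left to right, each is a [1,5]-sigmatropic hydrogen shift.

One thing separates the cyclobutyl member from the 3-nitrophenyl member: the group on C9. In the cyclobutyl member that group is a saturated four-membered carbon ring, joined to C9 through one of its ring carbons. In the 3-nitrophenyl member it is a benzene ring, also joined to C9 through one ring carbon, with a nitro group two ring bonds away from that carbon. The rest of the two starting molecules is identical: an open chain running from a vinyl end through C7, C6, C1 and C4 to C9. C6-C7 and C1-C4 are drawn double, which puts three double bonds in a row, and C9 is a saturated carbon holding H9, a second hydrogen and the varied group.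

In both reactions H9-C9 breaks and H9-C7 forms. C1-C4 drops to a single bond and C6-C7 drops to a single bond, while C4-C9 rises to a double bond and C1-C6 rises to a double bond. The varied group therefore sits directly on a reacting atom, the carbon that loses H9. Each product has C7 as a saturated carbon holding the former H9 and the vinyl end. From C7 a conjugated diene runs through C6, C1, C4 and C9, with the varied group on C9 at its far end.

Gaps of 1.0 kcal/mol or less are left uncalled; the zero of both barriers is the reactant at its lowest located minimum; both kinds of energy are computed on one set of geometries, optimised at B3LYP-D3(BJ)/def2-SVP, with the harmonic frequencies from there; the level B3LYP-D3(BJ)/def2-SVP and the gas phase apply to every barrier here; for the free energies every molecule counts as an ideal gas at 1 atm and 298.15 K.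

For the cyclobutyl member the barrier in electronic energy is 39.7 kcal/mol, for the 3-nitrophenyl member it is 36.0 kcal/mol; between the two lies a gap of 3.7 kcal/mol, the 3-nitrophenyl member being the lower.

In free energy the barrier is 37.6 kcal/mol for the cyclobutyl member and 34.7 kcal/mol for the 3-nitrophenyl member, a gap of 2.9 kcal/mol with the 3-nitrophenyl member as the lower.

The barriers move by -2.1 kcal/mol for the cyclobutyl member and by -1.3 kcal/mol for the 3-nitrophenyl member between electronic energy and free energy; with its sign, as the 3-nitrophenyl member's barrier less the cyclobutyl member's, the gap reads -3.7 kcal/mol and then -2.9 kcal/mol: a move of 0.8 kcal/mol.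

Taking the counted pairs of the class together, 243 pairs of 139 reactions, the same change of the kind of energy moves a barrier by 1.7 kcal/mol in the median and a pair's gap by 0.3 kcal/mol, sizes without sign; eight of ten gaps move by 0.7 kcal/mol or less; taken over the 113 pairs whose gap is called in electronic energy: the same order in free energy in 102, the other order in none, too close to call in 11; the class's count takes in this pair too.

Should a further pair of this class come up, the estimate of the gap in free energy is the gap in electronic energy, to within 0.7 kcal/mol in eight cases of ten; against a gap's 0.3 kcal/mol, a barrier's own median move is 1.7 kcal/mol: twice as much or more; none of these numbers says how accurate the harmonic treatment is.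

With 0.8 kcal/mol, the move of this pair's gap lies beyond the allowance of 0.7 kcal/mol; the order of the two holds, with the 3-nitrophenyl member the lower in electronic energy as in free energy.

How often such an estimate holds was counted on some computed cases of the class; for further cases it may hold less often.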